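`CC/[CH:1]=[N+:6](/C)[O-:4].O=[N+]([O-])[CH:8]=[CH2:9]`

Notes to self on this step. C1 carries an ethyl group and one hydrogen and is doubly bonded to N6. N6 bears a methyl group, O4 and a formal positive charge, and O4 has the formal negative charge. On the other partner, C8 bears the nitro group and is doubly bonded to C9, a bare methylene end.

The reaction as drawn: `CC/[CH:1]=[N+:6](/C)[O-:4].O=[N+]([O-])[CH:8]=[CH2:9]>>CC[C@@H:1]1[N:6](C)[O:4][CH2:9][C@H:8]1[N+](=O)[O-]`.

The step drawn here, read from left to right, is a 1,3-dipolar cycloaddition of a nitrone to an alkene.

Reading the drawing: C1-C8 and O4-C9 form, C1-N6 and C8-C9 each drop to a single bond, and C1, C8, C9, O4 and N6 close a ring of five atoms.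

What should this cost and pay? The forecaster reasoned that the nitro group should lower the barrier relative to an alkene without such a group. For the energy of the whole step, the forecaster reasoned that two pi bonds would become two sigma bonds. The forecaster argued that the nitrogen-oxygen bond would stay, so nothing should temper the gain. The forecaster thought that the nitro group would lose conjugation in the product, which should trim the gain slightly. The forecaster still expected a step that ends downhill.

Now the numbers, and one convention for them: unless something else is named, an energy here is an electronic energy at ωB97M-V/def2-TZVP on geometries from B3LYP-D3(BJ)/def2-SVP in the gas phase and a barrier is counted from the separated molecules.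

The endo saddle point comes out with a barrier of 5.2 kcal/mol in electronic energy above the separated molecules at ωB97M-V/def2-TZVP//B3LYP-D3(BJ)/def2-SVP in the gas phase.

The blind forecast of 11.0 kcal/mol for the barrier in electronic energy above the separated molecules at ωB97M-V/def2-TZVP//B3LYP-D3(BJ)/def2-SVP in the gas phase lies 5.8 kcal/mol over the calculated value.

Next, the kinds of energy, same saddle point, same zero. Zero-point energy is the vibrational energy that a molecule keeps even in its lowest state. With that term included, the calculation has a barrier of 7.0 kcal/mol in electronic energy with zero-point energy above the separated molecules at ωB97M-V/def2-TZVP//B3LYP-D3(BJ)/def2-SVP in the gas phase. Enthalpy comes in with a barrier of 6.3 kcal/mol in enthalpy above the separated molecules at ωB97M-V/def2-TZVP//B3LYP-D3(BJ)/def2-SVP in the gas phase. The step to free energy brings a barrier of 20.0 kcal/mol in free energy (harmonic, 1 atm) above the separated molecules at ωB97M-V/def2-TZVP//B3LYP-D3(BJ)/def2-SVP in the gas phase. Treating the low modes after Grimme gives a barrier of 20.5 kcal/mol in free energy (low modes after Grimme, 1 atm) above the separated molecules at ωB97M-V/def2-TZVP//B3LYP-D3(BJ)/def2-SVP in the gas phase. The standard state is the last switch, and there I note a barrier of 18.1 kcal/mol in free energy (harmonic, 1 M) above the separated molecules at ωB97M-V/def2-TZVP//B3LYP-D3(BJ)/def2-SVP in the gas phase. Its counterpart with the Grimme treatment is a barrier of 18.6 kcal/mol in free energy (low modes after Grimme, 1 M) above the separated molecules at ωB97M-V/def2-TZVP//B3LYP-D3(BJ)/def2-SVP in the gas phase.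

Then the other zero: the minimum at the reactant end of the path, where the two partners sit as a complex. Counted from there, the saddle point has a barrier of 12.8 kcal/mol in electronic energy above the complex of the two partners at ωB97M-V/def2-TZVP//B3LYP-D3(BJ)/def2-SVP in the gas phase. The free-energy count from that minimum comes to a barrier of 15.9 kcal/mol in free energy (harmonic, 1 atm) above the complex of the two partners at ωB97M-V/def2-TZVP//B3LYP-D3(BJ)/def2-SVP in the gas phase. With the Grimme treatment it is a barrier of 15.0 kcal/mol in free energy (low modes after Grimme, 1 atm) above the complex of the two partners at ωB97M-V/def2-TZVP//B3LYP-D3(BJ)/def2-SVP in the gas phase.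

On the gap between the two zeros, counted from the complex of the two partners the barrier in electronic energy at B3LYP-D3(BJ)/def2-SVP in the gas phase is 10.5 kcal/mol higher than counted from the separated molecules. Keep basis-set superposition in mind: with a double-zeta basis, partners that sit close use each other's basis functions, so the complex and the saddle point both come out a few kcal/mol too low relative to the separated molecules.

Last, where the step leads. The path ends with a -25.8 kcal/mol reaction energy in electronic energy between the minima at the two ends of the path at ωB97M-V/def2-TZVP//B3LYP-D3(BJ)/def2-SVP in the gas phase. The step also carries a -20.0 kcal/mol reaction energy in electronic energy between the minima at the two ends of the path at B3LYP-D3(BJ)/def2-SVP in the gas phase. It further shows a -33.6 kcal/mol reaction energy in electronic energy between the separate, relaxed molecules of the two sides at ωB97M-V/def2-TZVP//B3LYP-D3(BJ)/def2-SVP in the gas phase.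

The blind forecast of -27.0 kcal/mol for the reaction energy in electronic energy between the separate, relaxed molecules of the two sides at ωB97M-V/def2-TZVP//B3LYP-D3(BJ)/def2-SVP in the gas phase lies 6.6 kcal/mol over the calculated value.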